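`C[C:9](=[O:1])[C:8](c1cccnc1)=[C:3]=[O:10].C[CH:4]=[O:6]>>C[C:9]1=[C:8](c2cccnc2)[C:3](=[O:10])[O:6][C@@H:4](C)[O:1]1`

`CC(C)C[C:8]([C:9](C)=[O:1])=[C:3]=[O:10].C[CH:4]=[O:6]>>CC(C)C[C:8]1=[C:9](C)[O:1][C@@H:4](C)[O:6][C:3]1=[O:10]`

Taken from left to right as drawn, the one reaction is a [4+2] cycloaddition of an alpha-oxoketene with a carbonyl compound to a 1,3-dioxin-4-one and so is the other.

Both reactions have the same partner on the left-hand side, acetaldehyde, with C4 double-bonded to O6. Both also have the same ketene core in the second molecule on that side: C9 carries a methyl group, is double-bonded to O1 and is joined to C8, while C8 is double-bonded to C3, and C3 is double-bonded to O10. The right-hand side of each reaction is one molecule, built on a ring of six atoms that runs O1, C9, C8, C3, O6, C4 and back to O1. Two new bonds close that ring: O1-C4 forms and C3-O6 forms. Three double bonds are gone: O1-C9 drops to a single bond, C8-C3 drops to a single bond and C4-O6 drops to a single bond. C9-C8 rises to a double bond.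

The one group that is changed sits on C8. In the 3-pyridyl member it is a pyridine ring, and in the isobutyl member it is an isobutyl group, joined through its methylene carbon. On the left-hand side the group stands on C8 between C9 and C3. On the right-hand side it stands on that same atom, now a ring carbon, with the group itself outside the ring. On both sides, then, it stands directly on an atom whose bonds change.

The structures of reactants and products were optimised once, in the gas phase, and both media use them; right-hand side less left-hand side, taken between the separate, relaxed molecules of the two sides: that is either member's reaction energy; which member has the lower, that is the more negative, reaction energy is said only for differences above 1.0 kcal/mol; the four reaction energies are electronic energies, computed at B3LYP-D3(BJ)/def2-SVP.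

The 3-pyridyl member's reaction energy in the gas phase amounts to -36.1 kcal/mol, the isobutyl member's to -34.2 kcal/mol: the 3-pyridyl member is lower in reaction energy by 1.9 kcal/mol.

The reaction energies in a conductor-like polarizable continuum model of acetonitrile are -34.2 kcal/mol (the 3-pyridyl member) and -32.6 kcal/mol (the isobutyl member); the 3-pyridyl member's reaction energy is the lower of the two, by 1.6 kcal/mol.

The difference, the isobutyl member's reaction energy less the 3-pyridyl member's, is itself a reaction energy: that of a formal exchange, the isobutyl member's reaction run forwards and the 3-pyridyl member's run backwards.

As the medium changes, the 3-pyridyl member's reaction energy shifts by +1.9 kcal/mol, the isobutyl member's by +1.6 kcal/mol; the difference was +1.9 kcal/mol and becomes +1.6 kcal/mol: a change of 0.3 kcal/mol.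

From 468 reactions of this class 824 pairs were formed and counted: signs aside, the median is 1.7 kcal/mol for a reaction energy's shift and 0.5 kcal/mol for a difference's change, and 1.1 kcal/mol bounds the change in eight pairs out of ten; a lower member is named in the gas phase in 551 pairs; in the conductor-like model of acetonitrile that member stays lower in 502, gives way in 1, and the call is too close in 48; that count includes this pair.

Given a further pair from this class, take the difference as it stands in the gas phase and use that value in the conductor-like model of acetonitrile: eight pairs out of ten stay within 1.1 kcal/mol; of the 551 ranked pairs the ranking survives in 502; single reaction energies are shifted at least twice as much, 1.7 kcal/mol against 0.5 kcal/mol in the median; the 1.1 kcal/mol reflects how the differences scatter, not how accurate the continuum model is.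

Held against that rule, this pair's difference changes by 0.3 kcal/mol, within the rule's 1.1 kcal/mol; the ranking is the same both times: the 3-pyridyl member lies lower in the gas phase and in the conductor-like model of acetonitrile.

How often such an estimate holds was counted on some computed cases of the class; for further cases it may hold less often.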